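I start from the drawing. `Cn1c(Cn2ccc(C(F)(F)F)c(Oc3c[cH:2][c:6](-[c:1]4[cH:5]ccc[c:8]4[CH3:4])[c:7]([F:10])c3)c2=O)n[nH]c1=O` Both geometries and energies were taken from a neural network potential named OrbMol v2. I begin at the far end, at the methyl group on a nitrogen of the triazolone ring. That ring also holds a carbonyl group and a nitrogen bearing hydrogen. Its carbon between two nitrogens carries a methylene link. The link ends on the nitrogen of a pyridone ring. I step along that ring past its carbonyl carbon. The next carbon holds an ether oxygen, and the one after it holds a trifluoromethyl group. The oxygen leads to a benzene ring. I cross that ring to the carbon opposite the oxygen, C6. There C1-C6 joins a second benzene ring, and my walk stops. No bond forms or breaks: this is the passage of two linked aromatic rings through one plane. I leave the long chain behind me and read the edges. Around C1-C6, C7 bears a fluorine, C2 bears a hydrogen, C8 bears a methyl group and C5 bears a hydrogen. Which way does the turn go? Going through the plane brings C8 past C2 and C5 past C7. How far do the rings stand from one plane along the way? At the outset the angle between the two ring planes is about 65°, at the top 0°, at the finish about 65°. The dihedral angle C8-C1-C6-C7 is 180° at the top. Which contacts tighten at the top? Where C8 passes C2, H4···H2 closes to 1.93 Å at the top. On the edge where C5 faces C7, the closest contact at the top is H5···F10 at 1.93 Å. The potential imitates ωB97M-V with def2-TZVPD. Does the joining bond stretch? At the top C1-C6 comes to 1.51 Å; it is 1.49 Å at the outset and 1.49 Å at the finish. Does the angle at C6 open? At the top the angle C1-C6-C2 comes to 123°; it is 122° at the outset and 122° at the finish. What does the passage cost? Values are gas-phase electronic energy, measured from the starting minimum. I read a climb of 11.1 kcal/mol to the saddle point. The barrier belongs to one starting conformer. Do the two ends sit level? End minus start comes to 0.0 kcal/mol, and the two count as level. I mark the boundary of my walk. Only this passage was computed, not the one that brings C8 past C7.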